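`C[O:7][CH:2]1[CH2:5][CH2:4][N:1]([C:6](c2ccc3cc(OCCCN4CCCCC4)ccc3c2)=[O:3])[CH2:9][CH2:8]1`

Two groups flank the moving ring: at one end a methoxy group hangs from C2 through O7, and at the opposite end N1 carries the carbonyl carbon C6 with its oxygen O3. The whole molecule is this: `C[O:7][CH:2]1[CH2:5][CH2:4][N:1]([C:6](c2ccc3cc(OCCCN4CCCCC4)ccc3c2)=[O:3])[CH2:9][CH2:8]1` Beyond C6 lies a naphthalene unit, and from its far edge an ether oxygen leads along a propyl chain to the nitrogen of a second piperidine ring. The motion belongs to the six-membered ring C9-C8-C2-C5-C4-N1, closed by the bond N1-C9, and the naphthalene unit and the chain lie outside that list of atoms. No bond forms or breaks: this is a piperidine ring leaving its chair. The chair is the one in which O7 on C2 is axial.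

Before any calculation, the forecaster reasoned that N1 shares its lone pair with the carbonyl C6 and must therefore be almost flat, which already flattens that end of the ring and eases the torsional cost at the bonds beside N1, placing the barrier and the twist-boat energy a little below those of plain cyclohexane. It then noted that the starting chair is not the best one, since the axial oxygen O7 has mild gauche contacts with axial hydrogens two bonds away, and judged that leaving the chair would relieve some of this strain. It reasoned that the amide must stay conjugated, keeping C6 and O3 almost coplanar with N1, C4 and C9, while strain between the carbonyl and the ring hydrogens beside nitrogen might change only slightly. It treated the naphthalene unit and the distant chain as spectators. It also allowed that O7 might sit a little better against the amide dipole in the twist-boat, a small benefit in the gas phase. Finally it pictured the transition region as a half-chair with the flat amide end as its planar portion, and on these grounds it committed to values for the barrier and for the end form.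

The calculation gives the following account. From the chair the ring goes over to a twist-boat. Energies are electronic, for the gas phase, and a barrier counts from the starting minimum. OrbMol v2 is a neural network potential trained on ωB97M-V/def2-TZVPD energies and forces; only one starting conformer was followed. The path from start to end crosses a 10.4 kcal/mol barrier. For the barrier the guess was 9.8 kcal/mol, 0.6 kcal/mol too low. Counted from the start, the final form is 4.7 kcal/mol higher. For end minus start the guess was 4.5 kcal/mol, 0.2 kcal/mol too low. The end form then faces a barrier of 5.7 kcal/mol for the way back. The geometry along the path can be read in turn. The total pucker of the ring is 0.56 Å in the chair, 0.56 Å at the saddle point and 0.78 Å in the twist-boat. In the chair the sum of the three bond angles at N1 is about 350°, at the saddle point 355°, in the twist-boat about 355°. The tilt about N1-C6, counted from flat, is about 0° at the saddle point. The opposite chair lies beyond this step and was left out.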